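`[CH:5]#[N+:8][S-:4].c1ccc([C:2]2=[CH:1]CCC2)nc1>>c1ccc([C@:2]23CCC[C@H:1]2[S:4][N:8]=[CH:5]3)nc1`

`[CH:5]#[N+:8][S-:4].CC(C)[C:2]1=[CH:1]CCC1>>CC(C)[C@@:2]12CCC[C@@H:1]1[S:4][N:8]=[CH:5]2`

As drawn, from left to right, either reaction is a 1,3-dipolar cycloaddition of a nitrile sulfide to an alkene.

In the 2-pyridyl member and the isopropyl member alike, one partner is the same nitrile sulfide, a linear chain of C5, N8 and S4, drawn with a hydrogen on C5, a formal positive charge on N8 and a formal negative charge on S4. The other partner in each is a cyclopentene, a five-membered carbon ring with one double bond. That double bond joins C1, which carries a hydrogen, to C2, which carries the substituent. Two bonds form in each reaction: C5-C2 joins the carbon end of the nitrile sulfide to the substituted alkene carbon, and S4-C1 joins its sulfur end to the alkene carbon bearing hydrogen. C2-C1 drops to a single bond, and C5-N8, drawn triple in the nitrile sulfide, is drawn double in the product. The one group that changes is the group on C2: a pyridine ring attached through the carbon next to its nitrogen in the 2-pyridyl member, and an isopropyl group attached through its central carbon in the isopropyl member. C2 is itself a reacting atom, and the changed group stands directly on it. Each product holds two fused five-membered rings, one of them the carbocycle of the alkene and the other a new ring with sulfur and nitrogen side by side. The new ring runs through C1, S4, N8, C5 and C2, and C2 is a quaternary carbon in the product.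

Each structure is the one optimised at B3LYP-D3(BJ)/def2-SVP, whatever the level of its energy; for either member a barrier is the height above the separated molecules; at 1.0 kcal/mol or less a gap counts as too close to call; all barriers here are electronic energies in the gas phase.

For the 2-pyridyl member the barrier at B3LYP-D3(BJ)/def2-SVP is 2.1 kcal/mol, for the isopropyl member it is 4.1 kcal/mol: the two lie 2.0 kcal/mol apart, and the 2-pyridyl member has the lower barrier.

At ωB97M-V/def2-TZVP, the 2-pyridyl member has a barrier of 6.2 kcal/mol and the isopropyl member one of 9.1 kcal/mol; between the two lies a gap of 2.9 kcal/mol, the 2-pyridyl member being the lower.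

With the change of level the 2-pyridyl member's barrier moves by +4.1 kcal/mol and the isopropyl member's by +5.0 kcal/mol: the gap (the isopropyl member's barrier less the 2-pyridyl member's) goes from +2.0 kcal/mol to +2.9 kcal/mol and so moves by 0.9 kcal/mol.

Over 529 counted pairs, made of 374 reactions of this class, barriers move by 5.1 kcal/mol in the median, gaps by 0.4 kcal/mol, each taken without its sign; in eight of ten pairs the gap moves by 0.9 kcal/mol at most; 285 of the pairs have a gap that is called at B3LYP-D3(BJ)/def2-SVP: at ωB97M-V/def2-TZVP the order is kept in 244 of these, turned round in none and too close to call in 41; this pair is one of those counted.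

For a further pair of this class, the gap at ωB97M-V/def2-TZVP is estimated as the gap at B3LYP-D3(BJ)/def2-SVP, plus or minus 0.9 kcal/mol in eight cases of ten; against a gap's 0.4 kcal/mol, a barrier's own median move is 5.1 kcal/mol: twice as much or more; these numbers are on the change of level alone, not on how true either level is.

Worked on this pair: a move of 0.9 kcal/mol, within the allowance of 0.9 kcal/mol; the pair's order holds: the 2-pyridyl member has the lower barrier at B3LYP-D3(BJ)/def2-SVP and at ωB97M-V/def2-TZVP.

How often such an estimate holds was counted on some computed cases of the class; for further cases it may hold less often.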